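`[CH:2]#[CH:9].CO[B:3](OC)[Cl:8]`

One hydrogen sits on each carbon of `[CH:2]#[CH:9]`, on C2 and on C9, and the triple bond between them is the whole of the rest of that molecule. The boron atom B3 of `CO[B:3](OC)[Cl:8]` carries three groups: two methoxy groups, each bound through its oxygen, and the chlorine atom Cl8. Both methoxy groups therefore stand directly on a reacting atom, while neither alkyne carbon bears any group other than its hydrogen.

What does the step make of these two molecules? Drawn whole, with its labels, it is `[CH:2]#[CH:9].CO[B:3](OC)[Cl:8]>>CO[B:3](OC)/[CH:2]=[CH:9]\[Cl:8]`.

The step drawn here, read from left to right, is a haloboration of an alkyne, boron and the halogen adding to one side over four centres.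

Which atoms take part? Four do: C2 and C9 from the alkyne, B3 and Cl8 from the boron partner. The methoxy groups and the two hydrogens keep all their bonds from one side of the drawing to the other.

Which bonds have to change? Going through the neighbours of each of the four atoms answers this. On the left B3 is bound to Cl8, and on the right it is bound to C2. C2-B3 forms. C9-Cl8 forms. B3-Cl8 breaks. Two bonds are therefore made and one is undone, and the chlorine atom ends up on carbon, on the end of the alkyne that did not take up boron.

What becomes of the link between the two carbons? C2-C9 is drawn triple in the alkyne and double in the product.

What does each reacting atom bear in the product `CO[B:3](OC)/[CH:2]=[CH:9]\[Cl:8]`? B3 holds its two methoxy groups and C2. C2 holds B3, its hydrogen and the double bond to C9. C9 holds Cl8, its hydrogen and the same double bond. Cl8 has C9 as its one neighbour.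

How do the groups stand across that double bond? As drawn, the boron group on C2 and the chlorine atom on C9 are cis to each other, and the two hydrogens are cis to each other as well.

Energies are electronic, at B3LYP-D3(BJ)/def2-SVP in the gas phase, counted from the complex of the two partners; how far a bond has come means the share made of its change in Wiberg bond order between the path's two ends.

The step has a barrier of 33.7 kcal/mol and a reaction energy of -15.5 kcal/mol.

At the saddle point C2-B3 measures 1.78 Å (bond order 0.53), C9-Cl8 measures 2.47 Å (bond order 0.25) and B3-Cl8 measures 2.07 Å (bond order 0.62).

The 35 steps of its class, computed alike, have a median of 41% for how far the three forming and breaking bonds have come at the saddle point, and eight of ten lie between 36% and 46%; here it is 40% on the mean: this step lies inside that span.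

Halved at the median of their reaction energies, -12.2 kcal/mol, these steps show a median of 40% at the saddle points of the more downhill half and of 43% in the other half: in this class the bonds have come less far at the saddle points of the more downhill steps; this step is of the more downhill half.

Its class beside two others computed alike, in the order of their median reaction energies; each gives that median and the median of how far the bonds have come at the saddle points: a gas-phase four-centre addition of a single alcohol molecule across the two carbons of a ketene, 30 steps: -38.7 kcal/mol, 46%; this step's class, 35 steps: -12.2 kcal/mol, 41%; a retro-hetero-Diels-Alder loss of carbon dioxide from a 3,6-dihydro-2-pyranone to a diene, 494 steps: -0.4 kcal/mol, 53%.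

A next step of this step's class has 5 points to allow for around the class's median: eight of ten or more of its steps keep within that; less far the more downhill that next step is.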